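`C[N:6](C)Cc1ccoc1.N#C[CH2:7][Br:4]`

We have one bond to make, N6-C7, and one bond to break, C7-Br4, so let us put the whole step up on the board with those atoms labelled: `C[N:6](C)Cc1ccoc1.N#C[CH2:7][Br:4]>>C[N+:6](C)(Cc1ccoc1)[CH2:7]C#N.[Br-:4]`. The step drawn here, read from left to right, is a Menshutkin reaction (an amine with an alkyl halide).

Take the left-hand side slowly. The amine, `CN(C)Cc1ccoc1`, has a nitrogen with three carbon neighbours: two methyl groups and one methylene group. That methylene group leads to a five-membered ring with one oxygen in it, and none of the ring's bonds stands on our list of changing bonds. In the partner, `N#C[CH2:7][Br:4]`, one carbon, C7, carries the bromine Br4, the cyano group and two hydrogens.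

Now the right-hand side. In `C[N+:6](C)([CH2:7]C#N)Cc1ccoc1` the nitrogen N6 has four carbon neighbours and a formal positive charge, with C7 as the fourth of them and the cyano group still on C7. The bromine stands alone as `[Br-:4]`, with a formal negative charge. Two neutral molecules stand on the left and two charged ions on the right. C7 is the one atom that both changing bonds share, and N6 and Br4 are the atoms at their outer ends. Those three atoms are what we watch from here on.

We agree on what our numbers mean. Unless something else is named, an energy here is an electronic energy at B3LYP-D3(BJ)/ma-def2-SVP (with p functions on hydrogen) in a conductor-like polarizable continuum model of acetonitrile, and a barrier is counted from the complex of the two partners; the geometries were optimised in that medium too. Bond orders are Wiberg bond orders in the IAO basis. Along the path the bonds change in one stage.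

We walk the path from the reactant end. Where along it does the transition state lie? The transition state lies at 39% of the stretch of the path in which the bonds change.

At that point we look at the two bonds on C7, N6-C7 and C7-Br4. 39% into the stretch of the path in which the bonds change, the electronic energy at B3LYP-D3(BJ)/ma-def2-SVP (with p functions on hydrogen) in a conductor-like polarizable continuum model of acetonitrile stands at 7.5 kcal/mol above the complex of the two partners; N6-C7 is 2.25 Å long (bond order 0.30), C7-Br4 is 2.39 Å long (0.53).

How high is the barrier to that saddle point? We write up a barrier in electronic energy above the complex of the two partners at B3LYP-D3(BJ)/ma-def2-SVP (with p functions on hydrogen) in a conductor-like polarizable continuum model of acetonitrile that comes to 7.5 kcal/mol. Right beside it goes a barrier in electronic energy above the complex of the two partners at ωB97M-V/def2-TZVP//B3LYP-D3(BJ)/ma-def2-SVP (with p functions on hydrogen) in a conductor-like polarizable continuum model of acetonitrile that comes to 14.3 kcal/mol.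

Is this transition state early or late? Judged by how far the bond changes have come, the transition state is early.

Now we step to the other side of the saddle point and look once more at N6 and Br4, the two outer atoms on C7. 99% into the stretch of the path in which the bonds change, the electronic energy at B3LYP-D3(BJ)/ma-def2-SVP (with p functions on hydrogen) in a conductor-like polarizable continuum model of acetonitrile stands at 16.3 kcal/mol below the complex of the two partners; N6-C7 is 1.61 Å long (bond order 0.86), C7-Br4 is 2.92 Å long (0.05). At 99% of that stretch the path is not yet at its end: the energy there lies 9.4 kcal/mol above the minimum at the product end of the path. The calculation finds a -25.7 kcal/mol reaction energy in electronic energy between the minima at the two ends of the path at B3LYP-D3(BJ)/ma-def2-SVP (with p functions on hydrogen) in a conductor-like polarizable continuum model of acetonitrile.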